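Question: which bonds change in the step below, between which atoms, and what barrier does the calculation give for it?

Read from the drawing, the reaction `CS[C:5](=[S:9])[O:8][CH2:1][CH2:7]c1ccncc1>>CS[C:5]([SH:9])=[O:8].c1cc([CH:7]=[CH2:1])ccn1` has a methylthio group on the thiocarbonyl carbon C5 and a pyridine ring on C7. As drawn, from left to right, this step is a Chugaev elimination.

The reactant is one neutral molecule, and neither side of the reaction shows a formal charge. C5 is bonded to three atoms: S9 through a double bond, O8 through a single bond, and the sulfur of the methylthio group. O8 links C5 to the methylene carbon C1, which bears two hydrogens and is bonded to C7. C7 bears two hydrogens as well, one of them H7, and is joined to the ring carbon opposite the ring nitrogen. That ring has six atoms, one of them nitrogen. The chain S9, C5, O8, C1, C7, H7 runs over five bonds from sulfur to hydrogen.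

The new bond is H7-S9, and H7-C7 breaks. C1-O8 breaks as well. C7-C1 rises to a double bond. O8-C5 rises to a double bond, and C5-S9 drops to a single bond. At the saddle point the reacting atoms form a ring of six atoms. The methylthio group stays on C5, and the pyridine ring stays on C7.

One molecule gives two: `CS[C:5](=[O:8])[SH:9]`, in which S9 bears the former H7 and O8 is a carbonyl oxygen, and `[CH2:1]=[CH:7]c1ccncc1`, in which the pyridine ring carries a vinyl group made of C7 and C1.

The geometries come from B3LYP-D3(BJ)/def2-SVP; the barriers, electronic energies in the gas phase, count from the reactant at its lowest located minimum. The barrier of this step: 38.1 kcal/mol at B3LYP/def2-SVP; 37.5 kcal/mol at B3LYP-D3(BJ)/def2-SVP; the move, -0.6 kcal/mol. The 94 steps of its class computed alike show -0.5 kcal/mol in the median for that change, eight of ten between -1.6 kcal/mol and +0.8 kcal/mol: this step lies inside that span. Between B3LYP/def2-SVP and B3LYP-D3(BJ)/def2-SVP the class's median move is small, -0.5 kcal/mol: on a next step of this class computed alike it is the allowance that counts: 1.3 kcal/mol around the barrier at B3LYP/def2-SVP with the median added, as in eight of ten or more of these steps. On this step itself 38.1 kcal/mol with the median added gives 37.6 kcal/mol, 0.1 kcal/mol from the 37.5 kcal/mol at B3LYP-D3(BJ)/def2-SVP: within that allowance; without the median added the miss is 0.6 kcal/mol; this step is itself among the 94 steps counted.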